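How far does the barrier of `C[Se@@:5](=[O:8])[CH2:4][CH2:7]C(F)(F)C(F)(F)F>>C[Se:5][OH:8].FC(F)(F)C(F)(F)[CH:7]=[CH2:4]` differ from one level of theory to the next?

Let us start with the bonds. H7-O8 forms, H7-C7 breaks and C4-Se5 breaks. The hydrogen H7 leaves carbon C7 and ends up on oxygen O8, while selenium Se5 parts from the methylene carbon C4. As drawn, C7-C4 rises to a double bond and Se5-O8 drops to a single bond. On the left, Se5 carries O8, C4 and a methyl group; on the right it carries O8 and the methyl group alone, and O8 carries the former H7. The pentafluoroethyl group stays on C7. One molecule leaving is `C[Se:5][OH:8]`, and the other is `[CH2:4]=[CH:7]C(F)(F)C(F)(F)F`. As drawn, from left to right, this step is a selenoxide syn elimination. At the saddle point the reacting atoms H7, O8, Se5, C4 and C7 form a ring of five atoms.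

That saddle point and the minima on both sides were optimised at B3LYP-D3(BJ)/def2-SVP, and every other level in this answer is a single point on those geometries. Two questions stand open. How high is the barrier at each level? And what does the reaction energy come to at each?

First the convention: energies are given in electronic energy at B3LYP-D3(BJ)/def2-SVP in the gas phase, unless something else is named, and a barrier is counted from the reactant at its lowest located minimum. The calculation gives a barrier in electronic energy above the reactant at its lowest located minimum at B3LYP-D3(BJ)/def2-SVP in the gas phase that comes to 17.4 kcal/mol. Beside it stands a 5.2 kcal/mol reaction energy in electronic energy between the separate, relaxed molecules of the two sides at B3LYP-D3(BJ)/def2-SVP in the gas phase.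

Let us take the other levels one functional after another, beginning with the functional of the geometry's own level. What happens to the number once the basis set is another one? A single point in a second basis set yields a barrier in electronic energy above the reactant at its lowest located minimum at B3LYP-D3(BJ)/def2-TZVP//B3LYP-D3(BJ)/def2-SVP in the gas phase that comes to 20.7 kcal/mol, and the step has a 4.5 kcal/mol reaction energy in electronic energy between the separate, relaxed molecules of the two sides at B3LYP-D3(BJ)/def2-TZVP//B3LYP-D3(BJ)/def2-SVP in the gas phase. In electronic energy in the gas phase, the change from B3LYP-D3(BJ)/def2-SVP to B3LYP-D3(BJ)/def2-TZVP//B3LYP-D3(BJ)/def2-SVP raises the barrier, counted from the reactant at its lowest located minimum, by 3.3 kcal/mol. The next single point yields a barrier in electronic energy above the reactant at its lowest located minimum at B3LYP/6-31G(d)//B3LYP-D3(BJ)/def2-SVP in the gas phase that comes to 20.7 kcal/mol, and with it comes a 2.1 kcal/mol reaction energy in electronic energy between the separate, relaxed molecules of the two sides at B3LYP/6-31G(d)//B3LYP-D3(BJ)/def2-SVP in the gas phase. In electronic energy in the gas phase, the change from B3LYP-D3(BJ)/def2-SVP to B3LYP/6-31G(d)//B3LYP-D3(BJ)/def2-SVP raises the barrier, counted from the reactant at its lowest located minimum, by 3.3 kcal/mol.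

And what of a different functional? Here there are two basis sets to go through, one after the other. The first single point returns a barrier in electronic energy above the reactant at its lowest located minimum at M06-2X/6-31G(d)//B3LYP-D3(BJ)/def2-SVP in the gas phase that comes to 22.1 kcal/mol, alongside a 4.9 kcal/mol reaction energy in electronic energy between the separate, relaxed molecules of the two sides at M06-2X/6-31G(d)//B3LYP-D3(BJ)/def2-SVP in the gas phase. In electronic energy in the gas phase, the change from B3LYP-D3(BJ)/def2-SVP to M06-2X/6-31G(d)//B3LYP-D3(BJ)/def2-SVP raises the barrier, counted from the reactant at its lowest located minimum, by 4.7 kcal/mol. Its partner in the other basis set delivers a barrier in electronic energy above the reactant at its lowest located minimum at M06-2X/def2-TZVP//B3LYP-D3(BJ)/def2-SVP in the gas phase that comes to 23.4 kcal/mol, with a 3.5 kcal/mol reaction energy in electronic energy between the separate, relaxed molecules of the two sides at M06-2X/def2-TZVP//B3LYP-D3(BJ)/def2-SVP in the gas phase. In electronic energy in the gas phase, the change from B3LYP-D3(BJ)/def2-SVP to M06-2X/def2-TZVP//B3LYP-D3(BJ)/def2-SVP raises the barrier, counted from the reactant at its lowest located minimum, by 6.0 kcal/mol.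

One functional remains, and it comes with a single basis set. That single point has a barrier in electronic energy above the reactant at its lowest located minimum at ωB97X-D/def2-SVP//B3LYP-D3(BJ)/def2-SVP in the gas phase that comes to 21.6 kcal/mol, next to a 4.9 kcal/mol reaction energy in electronic energy between the separate, relaxed molecules of the two sides at ωB97X-D/def2-SVP//B3LYP-D3(BJ)/def2-SVP in the gas phase. In electronic energy in the gas phase, the change from B3LYP-D3(BJ)/def2-SVP to ωB97X-D/def2-SVP//B3LYP-D3(BJ)/def2-SVP raises the barrier, counted from the reactant at its lowest located minimum, by 4.2 kcal/mol.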